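As drawn, `C[c:2]1o[c:4](N)[n:1][cH:6]1` is a five-membered ring that holds one oxygen and one nitrogen. C2 carries a methyl group and is bonded to the ring oxygen and to C6. C4 carries an amino group and lies between that same oxygen and N1. C6 bears only a hydrogen and links C2 to N1. The two carbons that flank the oxygen, C2 and C4, have no bond to each other in the reactant.

In the product `C[C:2]12O[C:4]1(N)[N:1]=[CH:6]2` they do. The bond C4-C2 forms across the ring, so the oxygen now bridges two carbons that are bonded to each other, and the remaining atoms C2, C6, N1 and C4 make up a four-membered ring fused along the same bond. The drawn double bonds move accordingly. C2-C6 drops to a single bond. C6-N1 rises to a double bond. C4-N1 drops to a single bond. The methyl and amino groups stay on their carbons, which are both four-coordinate in the product. At the saddle point the reacting atoms C2 and C4 form a ring of three atoms with the bridging oxygen.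

Two questions remain open once the structures have been read. How high is the barrier for closing this bond, and what does the bicyclic product cost against the starting ring? A third concerns the method: how much do these numbers move when the energies are evaluated anew at other levels on the optimised structures?

A convention comes before any energy: the level is B3LYP-D3(BJ)/def2-SVP in the gas phase and the energies are given in electronic energy, unless something else is named; a barrier is counted from the minimum at the reactant end of the path. For the climb to the saddle point the calculation gives an 89.9 kcal/mol barrier in electronic energy above the minimum at the reactant end of the path at B3LYP-D3(BJ)/def2-SVP in the gas phase. For the whole step it gives a reaction energy of 77.9 kcal/mol in electronic energy between the minima at the two ends of the path at B3LYP-D3(BJ)/def2-SVP in the gas phase.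

The nearest neighbour by name leaves out the dispersion term only. There the calculation gives an 89.7 kcal/mol barrier in electronic energy above the minimum at the reactant end of the path at B3LYP/def2-SVP//B3LYP-D3(BJ)/def2-SVP in the gas phase, and going from B3LYP-D3(BJ)/def2-SVP to B3LYP/def2-SVP//B3LYP-D3(BJ)/def2-SVP, in electronic energy in the gas phase, moves the barrier, counted from the minimum at the reactant end of the path, by 0.2 kcal/mol, which counts as about the same. The step as a whole comes out with a reaction energy of 77.9 kcal/mol in electronic energy between the minima at the two ends of the path at B3LYP/def2-SVP//B3LYP-D3(BJ)/def2-SVP in the gas phase.

The next level changes both parts of the name. It yields an 88.1 kcal/mol barrier in electronic energy above the minimum at the reactant end of the path at M06-2X/def2-TZVP//B3LYP-D3(BJ)/def2-SVP in the gas phase, and going from B3LYP-D3(BJ)/def2-SVP to M06-2X/def2-TZVP//B3LYP-D3(BJ)/def2-SVP, in electronic energy in the gas phase, lowers the barrier, counted from the minimum at the reactant end of the path, by 1.8 kcal/mol. The accompanying value for the step is a reaction energy of 74.1 kcal/mol in electronic energy between the minima at the two ends of the path at M06-2X/def2-TZVP//B3LYP-D3(BJ)/def2-SVP in the gas phase.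

The last level shares its basis set with the previous one. The calculation gives an 86.6 kcal/mol barrier in electronic energy above the minimum at the reactant end of the path at ωB97M-V/def2-TZVP//B3LYP-D3(BJ)/def2-SVP in the gas phase and, for the step, a reaction energy of 72.3 kcal/mol in electronic energy between the minima at the two ends of the path at ωB97M-V/def2-TZVP//B3LYP-D3(BJ)/def2-SVP in the gas phase. Set against the starting point, going from B3LYP-D3(BJ)/def2-SVP to ωB97M-V/def2-TZVP//B3LYP-D3(BJ)/def2-SVP, in electronic energy in the gas phase, lowers the barrier, counted from the minimum at the reactant end of the path, by 3.3 kcal/mol.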